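Which bonds have to be made and broken, and between which labelled atoms, in `[CH:2]#[N+:5][S-:8].C[C:7](C)=[CH:6]OC(F)(F)F>>C[C:7]1(C)[S:8][N:5]=[CH:2][C@@H:6]1OC(F)(F)F`?

The step drawn here, read from left to right, is a 1,3-dipolar cycloaddition of a nitrile sulfide to an alkene.

What are the two molecules on the left? The nitrile sulfide `[CH:2]#[N+:5][S-:8]` has one hydrogen on C2 and a triple bond from C2 to N5. N5 carries the formal positive charge, and S8, bonded to N5, carries the formal negative charge. The alkene `C[C:7](C)=[CH:6]OC(F)(F)F` has a double bond between C6 and C7. C7 bears two methyl groups, and C6 bears one hydrogen and the oxygen of a trifluoromethoxy group.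

What stands on the right? The product `C[C:7]1(C)[S:8][N:5]=[CH:2][C@@H:6]1OC(F)(F)F` is one molecule with no formal charges, built on a five-membered ring of C2, N5, S8, C7 and C6.

Which bonds are new? C2-C6 forms, joining the hydrogen-bearing carbon of the nitrile sulfide to the oxygen-bearing carbon of the alkene. S8-C7 forms, joining sulfur to the carbon with the two methyl groups.

Which bonds are gone? As drawn, no pair of atoms loses its link outright. C6-C7 drops to a single bond, and C2-N5 is drawn as a double bond in the product.

What does the drawing add at the reacting atoms? C6 is a stereocentre in the product, drawn with one configuration.

The comparison is of electronic energies in the gas phase; by reaction energy is meant the difference between the separate, relaxed molecules of the two sides; the geometries come from B3LYP-D3(BJ)/def2-SVP and stay the same at both levels.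

From B3LYP-D3(BJ)/def2-SVP to ωB97M-V/def2-TZVP this step's reaction energy goes from -42.8 kcal/mol to -49.8 kcal/mol, a shift of -7.0 kcal/mol.

Among the 792 steps counted for this class, the median shift is -7.6 kcal/mol, with eight of ten between -9.4 kcal/mol and -6.3 kcal/mol; among those counted, this step lies inside that span.

Given a further step of the class, the reaction energy at ωB97M-V/def2-TZVP is estimated as the one at B3LYP-D3(BJ)/def2-SVP less 7.6 kcal/mol, usually to within 1.8 kcal/mol, that span's farthest reach from its median; it is the shift's spread that the margin measures: how near either level comes to the true value is another matter.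

This step by the rule: -42.8 kcal/mol less 7.6 kcal/mol comes to -50.4 kcal/mol, where ωB97M-V/def2-TZVP gives -49.8 kcal/mol; the difference, 0.6 kcal/mol, is inside the margin.

How often such an estimate holds was counted on some computed cases of the class; for further cases it may hold less often.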